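`CN(C)C(=O)[C:1]1=[CH:9][C@H:11]2[CH:3]=[CH:8][C@@H:7]1[CH2:4][CH2:6]2`

Look at this reaction and find the dimethylamide group on C1, right beside the reacting atom C7: `CN(C)C(=O)[C:1]1=[CH:9][C@H:11]2[CH:3]=[CH:8][C@@H:7]1[CH2:4][CH2:6]2>>CN(C)C(=O)[c:1]1[cH:9][cH:11][cH:3][cH:8][cH:7]1.[CH2:4]=[CH2:6]`. As drawn, from left to right, this step is a retro-Diels-Alder loss of an alkene from a bicyclooctadiene to an arene. What is the reactant? It is a bicyclic frame in which C7 and C11 are the two bridgeheads, each with one hydrogen, joined by three bridges. One bridge runs through C1 and C9, which share a double bond, and C9 carries a hydrogen. Another runs through C8 and C3, which also share a double bond and carry one hydrogen each. The remaining bridge consists of the two methylene carbons C4 and C6. Which bonds break? Two of them: C7-C4 and C11-C6. What becomes of the methylene carbons? C4-C6 rises to a double bond, and those two carbons make up the ethene. And the other product? The atoms C1, C9, C11, C3, C8 and C7 form a six-membered ring in the reactant, and in the product they form the benzene ring.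

Barriers are told in electronic energy, at B3LYP-D3(BJ)/def2-SVP; no structure was relaxed in a solvent model: each such model acts on the gas-phase geometries as they are; a barrier is counted from the reactant at its lowest located minimum. For this step the calculation gives a barrier of 28.1 kcal/mol in the gas phase and of 28.0 kcal/mol in a conductor-like polarizable continuum model of acetonitrile; that makes a shift of -0.1 kcal/mol. In the class as counted, 158 steps, this change of medium moves the barrier by -0.7 kcal/mol in the median; -1.2 kcal/mol to -0.1 kcal/mol covers eight of ten steps; this step is one of the counted; it lies at the upper edge of that span. As for a further step of this class, take 0.7 kcal/mol off the value in the gas phase, and the result estimates that step's barrier in the conductor-like model of acetonitrile; the margin that goes with the estimate is 0.6 kcal/mol, the farthest that the span runs from its median; no error of a continuum model is in that margin, only the spread of the shift; with 0.6 kcal/mol of margin on 0.7 kcal/mol, eight cases of ten share the sign of the shift, while its size runs from -1.2 kcal/mol to -0.1 kcal/mol. Worked through for this step, 28.1 kcal/mol less 0.7 kcal/mol equals 27.4 kcal/mol; computed in the conductor-like model of acetonitrile, the barrier is 28.0 kcal/mol; the two lie 0.6 kcal/mol apart, inside the margin; had nothing been taken off, only 0.1 kcal/mol would lie between the two: this step is served better without the rule.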